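Let us start with what the forecaster saw on the board: `CCC[N-:9]/[N+:3](C)=[N:7]/C.CC(=O)[C:8]#[CH:5]>>CCC[N:9]1[N:3](C)[N:7](C)[C:8](C(C)=O)=[CH:5]1`. The forecaster thought of a nitrogen chain closing onto a triple bond. As drawn, from left to right, this step is a 1,3-dipolar cycloaddition of an azimine to an alkyne. Partner A is `CCC[N-:9]/[N+:3](C)=[N:7]/C`, which bears N3, N7 and N9, and partner B is `[CH:5]#[C:8]C(C)=O`, which bears C5 and C8.

Read the left side with me. N9 carries the propyl group and the formal negative charge, N3 carries a methyl group and the formal positive charge, and N7 carries the other methyl group. N3 is joined to N9 and to N7, with the double bond drawn to N7. On the other molecule, C8 carries the acetyl group and C5 is the terminal carbon of the triple bond. Now the right side. N7-C8 forms and N9-C5 forms, so a five-membered ring closes through N9, N3, N7, C8 and C5. In that ring you see a double bond drawn between C8 and C5, and the N3-N7 double bond has dropped to a single bond.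

What would you make of this with no computer at hand? The forecaster reasoned that the acetyl group would pull density from the triple bond. It reasoned that C5 would then be the electrophilic site. It thought N9 would be the most nucleophilic end of the chain. The forecaster concluded that N9 reaching C5 should be the main interaction at the transition state. It expected N7 to lag in closing onto C8. The forecaster expected the N9-C5 distance to be clearly the shorter of the two. And the energy? The forecaster argued that the charged chain and the activated alkyne would have a small orbital gap. It concluded that the cycloaddition should be facile. And the position of the saddle point? The forecaster reasoned that forming two strong bonds would be very exothermic. It inferred that the transition state should be early with both forming bonds still long.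

So what does the calculation find? Go to the saddle point and measure the two forming bonds. Take the bond at C5: the optimised structure has an N9-C5 distance of 1.92 Å at the transition state. The forecast of 2.20 Å for N9-C5 came out 0.28 Å too long. At the other end of the forming ring the calculation has an N7-C8 distance of 2.73 Å. The forecast of 2.60 Å for N7-C8 came out 0.13 Å too short, which counts as a hit.

What is moving at that point? The saddle point has a single imaginary frequency of 366i cm-1. N9-C5 makes up 97% of the stretching of the two forming bonds in the imaginary mode, while N7-C8 makes up 3% of the stretching of the two forming bonds in the imaginary mode.

Now ask how far each bond has come. For that question, note that by bond order is meant the Wiberg bond order in the IAO basis, by charge the IAO charge, at B3LYP-D3(BJ)/def2-SVP. At the saddle point you find N9-C5 with a bond order of 0.44 at the transition state and N7-C8 with a bond order of 0.12. Along the nitrogen chain and the alkyne stand N7-N3 with a bond order of 1.45, N9-N3 with a bond order of 1.25 and C8-C5 with a bond order of 2.40. Put as progress, N9-C5 stands at 38% of its change in bond order, and N7-C8 stands at 10% of its change in bond order. On average the two forming bonds stand at 24% of their change in bond order. The calculation assigns a synchronicity of 0.42 at the transition state. The blind forecast that the transition state would be early holds: the saddle point is early. And the path? The path runs in two stages through a single transition state, with no minimum between them.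

Which frontier orbitals face each other across the smaller gap? The gap from the HOMO of partner A to the LUMO of partner B at B3LYP-D3(BJ)/def2-SVP, 3.6 eV, is smaller than the gap from the HOMO of partner B to the LUMO of partner A at B3LYP-D3(BJ)/def2-SVP, 6.7 eV. How much charge has moved by the saddle point? Partner A has given up 0.25 e of charge at the transition state, and partner B has taken up 0.25 e of charge at the transition state.

Now for energies. Barriers are counted from the complex of the two partners; unless something else is named they are given in electronic energy, in the gas phase, at PBE0-D3(BJ)/def2-TZVP//B3LYP-D3(BJ)/def2-SVP. Across the whole step the calculation reports a reaction energy in electronic energy between the minima at the two ends of the path at PBE0-D3(BJ)/def2-TZVP//B3LYP-D3(BJ)/def2-SVP in the gas phase that comes to -59.6 kcal/mol. What does it cost to bend each partner into its saddle-point shape? The electronic distortion energy of partner A at B3LYP-D3(BJ)/def2-SVP in the gas phase, 19.4 kcal/mol, is larger than that of partner B, 9.4 kcal/mol. The 19.4 kcal/mol of electronic energy to distort partner A, the 9.4 kcal/mol of electronic energy to distort partner B and the electronic interaction energy of -19.5 kcal/mol between them add up to the barrier of 9.3 kcal/mol in electronic energy above the separated molecules at B3LYP-D3(BJ)/def2-SVP in the gas phase. Counted from the complex, the calculation has a 7.0 kcal/mol barrier in electronic energy above the complex of the two partners at B3LYP-D3(BJ)/def2-SVP in the gas phase. One caution: in a basis of this size each partner borrows the other's basis functions once the two are close, which lowers the complex and the transition state by a few kcal/mol against the separated molecules (basis-set superposition). Does the medium move the barrier counted from the separated molecules? Going from the gas phase to the SMD (solvation model based on density) continuum model of acetonitrile at B3LYP-D3(BJ)/def2-SVP, in electronic energy, moves the barrier, counted from the separated molecules, by 0.8 kcal/mol, which counts as about the same. Going from the gas phase to the SMD (solvation model based on density) continuum model of toluene at B3LYP-D3(BJ)/def2-SVP, in electronic energy, moves the barrier, counted from the separated molecules, by 0.1 kcal/mol, which counts as about the same. Finally, how high is the barrier? The calculation comes to a 6.4 kcal/mol barrier in electronic energy above the complex of the two partners at PBE0-D3(BJ)/def2-TZVP//B3LYP-D3(BJ)/def2-SVP in the gas phase. The blind forecast of 11.0 kcal/mol for the barrier in electronic energy above the complex of the two partners at PBE0-D3(BJ)/def2-TZVP//B3LYP-D3(BJ)/def2-SVP in the gas phase came out 4.6 kcal/mol too high. With the geometries unchanged, a better level, ωB97M-V/def2-TZVP, gives this step a barrier of 10.7 kcal/mol above the complex of the two partners and a reaction energy of -56.6 kcal/mol.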